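The bonds to be made and broken can be read from `CCC[CH2:9][C:1]Cl>>CCC/[CH:9]=[CH:1]/Cl`: H9-C1 forms and H9-C9 breaks. As drawn, from left to right, this step is a 1,2-shift of hydrogen in a singlet carbene. Three atoms are named here, C1, C9 and H9, and every bond change lies among them. The reactant `CCC[CH2:9][C:1]Cl` is a neutral, open chain of five carbon atoms that ends in C1, the carbene carbon. As drawn, C1 has two neighbours, C9 and a chlorine atom, each joined to it by a single bond, and bears no hydrogen. Its formal charge is zero, as is that of every other atom in the drawing. C9 is a methylene carbon, the next atom along the chain. It bears H9, a further hydrogen that goes unnamed, C1, and an unbranched propyl group, which supplies the remaining three carbon atoms of the chain. H9 thus begins on C9 and ends on C1, the atom directly bonded to C9. The chlorine atom stays on C1 on both sides of the arrow, and the propyl group and the unnamed hydrogen stay on C9. The bonds within the propyl group are the same on both sides. Reactant and product are isomers, and both are open chains. The third change lies between the two reacting carbons: C9-C1, a single bond in the reactant, rises to a double bond. The product `CCC/[CH:9]=[CH:1]/Cl` is a chloroalkene, and what is new in it is that double bond and the bond from C1 to H9. C1 now bears the chlorine atom and the former H9, C9 bears the propyl group and one hydrogen, and the drawing places chlorine and propyl on opposite sides of the double bond. B3LYP-D3(BJ)/def2-SVP for energies, geometries and harmonic frequencies alike, an ideal gas at 298.15 K and 1 atm; in this class one molecule passes through the saddle point, and barriers count from the reactant at its lowest located minimum. The Gibbs free energy of activation is the electronic barrier plus the changes in zero-point energy and thermal enthalpy, plus the entropy term, which is minus the temperature times the change in entropy. This reaction's barrier: 9.8 kcal/mol in electronic energy, 8.5 kcal/mol in free energy; the correction is -1.3 kcal/mol. Over 117 counted reactions of the class: a median of -1.6 kcal/mol, -2.6 kcal/mol to -0.8 kcal/mol for four in five; here it lies inside that range. What to try on a further reaction of the class: take off 1.6 kcal/mol, allow a margin of 1.0 kcal/mol; at least four cases in five stayed inside that. Here: 9.8 kcal/mol less 1.6 kcal/mol leaves 8.2 kcal/mol, against 8.5 kcal/mol computed: 0.3 kcal/mol apart, inside the margin.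

How often such an estimate holds was counted on some computed cases of the class; for further cases it may hold less often.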